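A boron atom with two methyl groups and a phenyl ring with two fluorine atoms sit on neighbouring carbons of a five-membered carbon ring: `C[B:6](C)[C@H:7]1[CH:9]=[CH:1][CH:4]=[C:8]1c1cc(F)cc(F)c1>>C[B:6](C)[C@@H:9]1[CH:7]=[C:8](c2cc(F)cc(F)c2)[CH:4]=[CH:1]1`.

The step drawn here, read from left to right, is a [1,5]-sigmatropic shift of a boryl group around a cyclopentadiene ring.

What does the reactant hold at each ring atom? C7 is the one saturated ring carbon. It bears a hydrogen and the boron atom B6, and single bonds link it to its two ring neighbours, C9 and C8. Boron has three substituents as drawn, C7 and the two methyl groups, and no atom carries a formal charge. Going round the ring from C7, the atoms are C9, C1, C4 and C8. C9, C1 and C4 each bear one hydrogen. C8 bears no hydrogen: it holds the phenyl ring, whose two fluorine atoms both stand meta to the carbon joined to C8. The ring's two double bonds are C9-C1 and C4-C8, and a single bond, C1-C4, joins them.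

Which bonds to boron change? B6-C7 breaks and B6-C9 forms. C9 is the neighbour of C7 that bears a hydrogen; C8, the other neighbour, is the carbon with the phenyl ring. The two methyl groups remain on boron, and the phenyl ring remains on C8. Each ring hydrogen remains on its own carbon.

What becomes of the ring's double bonds? C9-C1 drops to a single bond, and C4-C8 drops to a single bond. C7-C8 rises to a double bond, and C1-C4 rises to a double bond.

What is new in the product, an isomer of the reactant? Its saturated ring carbon is C9, which now bears boron beside its hydrogen. C7 now stands as a doubly bonded ring carbon between C9 and the phenyl-bearing C8.

Both barriers count from the reactant at its lowest located minimum, at B3LYP-D3(BJ)/def2-SVP, with geometries and harmonic frequencies of that level, as an ideal gas at 298.15 K and 1 atm; in this class one molecule passes through the saddle point. A Gibbs free energy of activation adds to the electronic barrier the changes in zero-point energy, thermal enthalpy and, times minus the temperature, entropy. 5.2 kcal/mol in electronic energy, 5.9 kcal/mol in free energy: a correction of +0.7 kcal/mol. One molecule keeps its translation and nearly all its rotation: the entropy term alone comes to +1.4 kcal/mol. Over 46 counted reactions of the class: a median of +0.8 kcal/mol, +0.3 kcal/mol to +1.2 kcal/mol for four in five; here it lies inside that range. A margin of 0.5 kcal/mol around the electronic barrier plus 0.8 kcal/mol took in at least four in five of these reactions: keep it for a further reaction. Here: 5.2 kcal/mol plus 0.8 kcal/mol makes 6.0 kcal/mol, against 5.9 kcal/mol computed: 0.1 kcal/mol apart, inside the margin.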